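I start with what is drawn. One molecule is `CC(=O)[CH:6]=[N+:9]=[N-:5]`. C6 carries one hydrogen and an acetyl group. C6 is double-bonded to N9, which bears the formal positive charge. N9 is double-bonded to the terminal N5, which bears the formal negative charge. The other molecule is `C1[CH:1]=[CH:7]1`, a ring of three carbons. C1 and C7 share its double bond, and a methylene group bridges them.

Now the product, `CC(=O)[C@@H:6]1[N:9]=[N:5][C@H:7]2C[C@@H:1]12`. I go through it bond by bond. C6-C1 is a new bond. N5-C7 is a new bond. So two bonds form and none breaks. C6-N9 drops to a single bond. C1-C7 drops to a single bond. The ring of three carbons is still there in the product. It now shares an edge with a new ring that holds two nitrogen atoms. The acetyl group stays on C6.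

At the saddle point the reacting atoms C6, N9, N5, C7 and C1 form a ring of five atoms, and the acetyl carbonyl group is s-trans to the reacting C6-N9 double bond. The saddle point and the minima on both sides were optimised at B3LYP-D3(BJ)/def2-SVP. Every other level is a single point on those geometries.

What do I want to know? How high is the barrier at the geometry's own level? What does each other level give for it? What does each give for the reaction energy? By how much does each barrier differ from the one at the geometry's own level?

I need a convention before I touch an energy: unless something else is named, an energy here is an electronic energy at B3LYP-D3(BJ)/def2-SVP in the gas phase, and a barrier is counted from the separated molecules.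

I begin with the geometry's own level, where the calculation finds a barrier in electronic energy above the separated molecules at B3LYP-D3(BJ)/def2-SVP in the gas phase that comes to 8.5 kcal/mol. I take the other levels by name. Next comes a barrier in electronic energy above the separated molecules at PBE0-D3(BJ)/def2-SVP//B3LYP-D3(BJ)/def2-SVP in the gas phase that comes to 7.6 kcal/mol. Then I note a barrier in electronic energy above the separated molecules at M06-2X/6-31G(d)//B3LYP-D3(BJ)/def2-SVP in the gas phase that comes to 10.0 kcal/mol. With the other basis set the step has a barrier in electronic energy above the separated molecules at M06-2X/6-311+G(d,p)//B3LYP-D3(BJ)/def2-SVP in the gas phase that comes to 10.9 kcal/mol. The remaining single point yields a barrier in electronic energy above the separated molecules at ωB97X-D/def2-TZVP//B3LYP-D3(BJ)/def2-SVP in the gas phase that comes to 13.8 kcal/mol.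

Now the reaction energies, same order. The step has a reaction energy of -53.2 kcal/mol in electronic energy between the separate, relaxed molecules of the two sides at B3LYP-D3(BJ)/def2-SVP in the gas phase. I write down a reaction energy of -61.9 kcal/mol in electronic energy between the separate, relaxed molecules of the two sides at PBE0-D3(BJ)/def2-SVP//B3LYP-D3(BJ)/def2-SVP in the gas phase. After that stands a reaction energy of -61.2 kcal/mol in electronic energy between the separate, relaxed molecules of the two sides at M06-2X/6-31G(d)//B3LYP-D3(BJ)/def2-SVP in the gas phase. Beside it goes a reaction energy of -57.1 kcal/mol in electronic energy between the separate, relaxed molecules of the two sides at M06-2X/6-311+G(d,p)//B3LYP-D3(BJ)/def2-SVP in the gas phase. The series closes with a reaction energy of -56.2 kcal/mol in electronic energy between the separate, relaxed molecules of the two sides at ωB97X-D/def2-TZVP//B3LYP-D3(BJ)/def2-SVP in the gas phase.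

Now the shifts in the barrier, same order again. Set against B3LYP-D3(BJ)/def2-SVP, PBE0-D3(BJ)/def2-SVP//B3LYP-D3(BJ)/def2-SVP moves the barrier, counted from the separated molecules, by 0.9 kcal/mol, which counts as about the same, both in electronic energy in the gas phase. Set against B3LYP-D3(BJ)/def2-SVP, M06-2X/6-31G(d)//B3LYP-D3(BJ)/def2-SVP raises the barrier, counted from the separated molecules, by 1.5 kcal/mol, both in electronic energy in the gas phase. Set against B3LYP-D3(BJ)/def2-SVP, M06-2X/6-311+G(d,p)//B3LYP-D3(BJ)/def2-SVP raises the barrier, counted from the separated molecules, by 2.4 kcal/mol, both in electronic energy in the gas phase. Set against B3LYP-D3(BJ)/def2-SVP, ωB97X-D/def2-TZVP//B3LYP-D3(BJ)/def2-SVP raises the barrier, counted from the separated molecules, by 5.4 kcal/mol, both in electronic energy in the gas phase.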